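`c1coc([C@@H:7]2[CH:2]=[CH:5][S:4]2)n1`

Take the drawing first, with its oxazole ring on C7 and one hydrogen each on C2 and C5: `c1coc([C@@H:7]2[CH:2]=[CH:5][S:4]2)n1>>c1coc(/[CH:7]=[CH:2]/[CH:5]=[S:4])n1`. As drawn, from left to right, this step is a four-electron ring opening of a 2H-thiete. The left-hand molecule holds a four-membered ring of three carbons and one sulfur. C7 is its saturated carbon and a stereocentre as drawn, with one hydrogen of its own, and the oxazole joins it through the ring carbon lying between oxygen and nitrogen. The ring's carbon-carbon double bond is C5-C2, and the sulfur S4 links C5 and C7. The right-hand molecule is an open chain: a thioaldehyde whose carbon-carbon double bond, drawn trans, carries the oxazole at one end. One bond breaks: S4-C7 is lost, and the ring opens there. C2-C7 rises to a double bond. C5-C2 drops to a single bond. S4-C5 rises to a double bond, and C5 becomes the thioaldehyde carbon. C7 is a stereocentre no longer. The class is one in which one molecule becomes another; both reaction energies are differences between the reactant and the product, each at its lowest located minimum, product side less reactant side; a single level serves throughout, B3LYP-D3(BJ)/def2-SVP in the gas phase, for geometries and harmonic frequencies too; each species counts as an ideal gas at 1 atm, 298.15 K. The electronic reaction energy of this step, -16.0 kcal/mol, becomes -16.4 kcal/mol in free energy: the correction amounts to -0.4 kcal/mol. The entropy term alone comes to -0.8 kcal/mol: as many molecules leave as entered, and what changes is mostly vibration; the rest of the correction, +0.4 kcal/mol, is zero-point energy and thermal enthalpy. Leaving the class aside and counting all 14,077 computed steps in which one molecule becomes another, none larger than 26 non-hydrogen atoms, the corrections have their median at 0.0 kcal/mol; -1.7 kcal/mol to +2.8 kcal/mol holds four in five; a step of an unknown class can go by its electronic reaction energy alone, give or take 2.8 kcal/mol. Among 52 counted steps of this class the median correction is -0.9 kcal/mol; -1.5 kcal/mol to -0.2 kcal/mol holds four in five; this step's own correction lies inside that range. The finer rule puts the reaction energy in free energy of a further step of the class at its electronic reaction energy less 0.9 kcal/mol, margin 0.7 kcal/mol (how far that range reaches from its median); the margins told here describe the correction's spread, not the reaction energy's accuracy. Here the rule by the count of molecules leaves -16.0 kcal/mol as it stands, and the calculation gives -16.4 kcal/mol: a gap of 0.4 kcal/mol, inside that rule's margin of 2.8 kcal/mol. The class's rule, worked likewise: -16.0 kcal/mol less 0.9 kcal/mol gives -16.9 kcal/mol, 0.5 kcal/mol from the computed -16.4 kcal/mol, inside the class's margin of 0.7 kcal/mol; the nearer estimate is the coarser one. B3LYP-D3(BJ)/def2-SVP puts this step's electronic reaction energy too low: on the same geometries ωB97M-V/def2-TZVP gives -7.7 kcal/mol.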